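`CS[c:9]1o[cH:5][cH:8][cH:2]1.FC[CH:6]=[O:1]`

Which quantity changes along with the barrier when the group on C9 is varied in the reaction `CS[c:9]1o[cH:5][cH:8][cH:2]1.FC[CH:6]=[O:1]>>CS[C@@:9]12O[C@@H:5]([CH:8]=[CH:2]1)[C@@H:6](CF)[O:1]2`, drawn here for the methylthio member?

The bonds change in a ring of six reacting atoms: C5, C8, C2 and C9 from the substituted heterocycle, O1 and C6 from the aldehyde `[O:1]=[CH:6]CF`. Two bonds form in this ring, C5-C6 and C9-O1. C8-C2 rises to a double bond. C5-C8, C2-C9 and C6-O1 each drop to a single bond. In `CS[c:9]1[cH:2][cH:8][cH:5]o1` the ring as drawn has five atoms, with C5 and C9 both joined to an unlabelled oxygen. The product `CS[C@:9]12[CH:2]=[CH:8][C@H:5](O1)[C@@H:6](CF)[O:1]2` keeps that oxygen as a bridge between C5 and C9, and C9 now carries this oxygen, O1, C2 and the group.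

The four members differ in one place. The group sits directly on C9, a reacting atom that takes up a new bond, while C5, the other ring carbon that takes up a new bond, carries a hydrogen in every member. The aldehyde is the same throughout, with its fluorine on the carbon next to C6. The atom joined to C9 is sulfur in the methylthio member `CS[c:9]1[cH:2][cH:8][cH:5]o1`, oxygen in the methoxy member `CO[c:9]1[cH:2][cH:8][cH:5]o1`, nitrogen in the acetamido member `CC(=O)N[c:9]1[cH:2][cH:8][cH:5]o1` and carbon in the ethyl member `CC[c:9]1[cH:2][cH:8][cH:5]o1`. The members thus fall into two groups as drawn: three place a heteroatom on C9, and one places a carbon there. The methylthio and methoxy groups both end in a methyl on that heteroatom, and the nitrogen of the acetamido group carries a hydrogen and a carbonyl carbon.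

What are the four barriers? Does the reaction energy go along with them? Do the lengths of the two new bonds at the transition state?

For the energies that answer these questions, here the level is ωB97M-V/def2-TZVP//B3LYP-D3(BJ)/def2-SVP in the gas phase, energies are told in electronic energy and a barrier is measured from the separated molecules, save where something else is named. The calculation sorts the four ring closures, a range of 6.8 kcal/mol between the lowest and the highest value of the barrier in electronic energy above the separated molecules at ωB97M-V/def2-TZVP//B3LYP-D3(BJ)/def2-SVP in the gas phase in the series being the spread, and the members stand as follows in the next sentence.

In rising order of the barrier in electronic energy above the separated molecules at ωB97M-V/def2-TZVP//B3LYP-D3(BJ)/def2-SVP in the gas phase: the methoxy member, 10.9 kcal/mol; the acetamido member, 14.1 kcal/mol; the methylthio member, 16.7 kcal/mol, and the ethyl member, 17.7 kcal/mol, about the same.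

Now the reaction energies. The four reactions line up, in rising order of the reaction energy in electronic energy between the separate, relaxed molecules of the two sides at ωB97M-V/def2-TZVP//B3LYP-D3(BJ)/def2-SVP in the gas phase: the methoxy member, -8.4 kcal/mol; the acetamido member, -4.2 kcal/mol, and the ethyl member, -3.3 kcal/mol, about the same; the methylthio member, -1.6 kcal/mol. Does the reaction energy go along with the barrier here?

Among the four members, in every pair that differs in both, the lower barrier in electronic energy above the separated molecules at ωB97M-V/def2-TZVP//B3LYP-D3(BJ)/def2-SVP in the gas phase goes with the lower reaction energy between the separate, relaxed molecules of the two sides; in one further pair the barrier differs though the reaction energy does not.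

Now the lengths at the transition state. For the carbon-oxygen bond at C9, in rising order of the length of C9-O1 at the transition state: the ethyl member, 2.04 Å; the acetamido member, 2.10 Å, and the methylthio member, 2.10 Å, about the same; the methoxy member, 2.16 Å. Does the C9-O1 distance at the transition state go along with the barrier?

Among the four members, in every pair that differs in both, the lower barrier in electronic energy above the separated molecules at ωB97M-V/def2-TZVP//B3LYP-D3(BJ)/def2-SVP in the gas phase goes with the longer C9-O1 distance at the transition state; in one further pair the barrier differs though that distance does not.

The second new bond is next. The optimised structures have C5-C6 measuring 1.76 Å at the transition state of the methylthio member and C5-C6 measuring 1.81 Å at the transition state of the methoxy member. The saddle points of the remaining pair show C5-C6 measuring 1.79 Å at the transition state of the acetamido member and C5-C6 measuring 1.85 Å at the transition state of the ethyl member. Does the C5-C6 distance at the transition state go along with the barrier?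

Among the four members, in two of the three pairs that differ in both, the lower barrier in electronic energy above the separated molecules at ωB97M-V/def2-TZVP//B3LYP-D3(BJ)/def2-SVP in the gas phase goes with the shorter C5-C6 distance at the transition state, in the other one with the longer: the two do not go one way together; in two further pairs the barrier differs though that distance does not.

Next, bond orders are Wiberg bond orders in the IAO basis, at B3LYP-D3(BJ)/def2-SVP. Which of the two new bonds has come further in each member? C5-C6 stands at 73% of its change in bond order at the transition state of the methylthio member, and C9-O1 stands at 35% of its change in bond order. In the calculation, C5-C6 stands at 66% of its change in bond order at the transition state of the methoxy member, and C9-O1 stands at 28% of its change in bond order. Next in line, C5-C6 stands at 70% of its change in bond order at the transition state of the acetamido member, and C9-O1 stands at 32% of its change in bond order. Then C5-C6 stands at 64% of its change in bond order at the transition state of the ethyl member, while C9-O1 stands at 38% of its change in bond order. As for the place of the saddle point on the path, the transition state is central in all four members.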